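`N[CH:9]1[N:6]=[CH:3]O[NH:7]1`

Take the drawing first, with no numbers yet. C9 carries an amino group and stands in a five-membered ring between N6 and N7. Further round the ring, C3 bears the ring oxygen and a double bond to N6, and the oxygen links C3 to N7, which carries a hydrogen. What happens to all this? Here is the step as drawn: `N[CH:9]1[N:6]=[CH:3]O[NH:7]1>>N/[CH:9]=[N:6]/[CH:3]1O[NH:7]1`. You can read the changes straight off it. N7-C3 forms and C9-N7 breaks, so N7 moves from one carbon to the other and a three-membered ring of C3, oxygen and N7 closes. C3-N6 drops to a single bond, C9-N6 rises to a double bond, and the amino group stays on C9.

What would you expect from these structures? Let me give you a forecaster's reasoning. The forecaster reasoned that a three-membered ring made at the expense of a five-membered one would make the step strongly uphill. It concluded that the transition state should be late and resemble the product. The forecaster expected the lone pair of the amino group to push into C9 as C9-N7 lengthened. Breaking of C9-N7 should then run ahead of N7-C3. The forecaster pictured bond breaking in a first phase and ring closure in a second, both over a single saddle point. The forecaster reasoned that little new bonding would pay for the broken ring bond at the saddle point, and it reasoned that this cost would set the barrier.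

Now let us follow the path. Unless something else is named, an energy here is an electronic energy at B3LYP-D3(BJ)/def2-SVP in the gas phase, and a barrier is counted from the minimum at the reactant end of the path. Bond changes need a measure too: by bond order is meant the Wiberg bond order in the IAO basis, by charge the IAO charge. Start with N7 and its two carbons, C3 and C9. At 26% of the stretch of the path in which the bonds change the electronic energy at B3LYP-D3(BJ)/def2-SVP in the gas phase is 39.4 kcal/mol above the minimum at the reactant end of the path, with N7-C3 at 2.19 Å (bond order 0.03), C9-N7 at 2.02 Å (0.62).

Now the summit. Where does the transition state lie? The transition state lies at 60% of the stretch of the path in which the bonds change. How high is that summit? The calculation gives a barrier in electronic energy above the minimum at the reactant end of the path at ωB97M-V/def2-TZVP//B3LYP-D3(BJ)/def2-SVP in the gas phase that comes to 62.8 kcal/mol. Beside it stands a barrier in electronic energy above the minimum at the reactant end of the path at B3LYP-D3(BJ)/def2-SVP in the gas phase that comes to 59.4 kcal/mol. The blind forecast of 50.0 kcal/mol for the barrier in electronic energy above the minimum at the reactant end of the path at B3LYP-D3(BJ)/def2-SVP in the gas phase came out 9.4 kcal/mol too low. On position: the blind forecast that the transition state would be late does not hold: the two forming and breaking bonds have made 48% of their change in bond order at the transition state, on average: by that measure (under 40% early, over 60% late) it is central; where it lies on the way, in per cent of the stretch, is another measure.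

Do C9-N7 and N7-C3 change together or one after the other? The blind forecast that C9-N7 would change before N7-C3 along the path holds: along the path N7-C3 lags behind C9-N7. For the two bonds on their own, C9-N7 is half changed at 42% of the stretch of the path in which the bonds change, and N7-C3 is half changed at 73% of that stretch. The overall shape of the path comes next: the blind forecast that the path would run in two stages does not hold: the path runs in one stage.

Back to N7 and its two carbons, near the close of the stretch. At 98% of the stretch of the path in which the bonds change the electronic energy at B3LYP-D3(BJ)/def2-SVP in the gas phase is 30.8 kcal/mol above the minimum at the reactant end of the path, with N7-C3 at 1.56 Å (bond order 0.87), C9-N7 at 2.49 Å (0.06). The point at 98% of that stretch is not the path's end: its energy stands 17.8 kcal/mol above the minimum at the product end of the path. The step as a whole has a reaction energy in electronic energy between the minima at the two ends of the path at B3LYP-D3(BJ)/def2-SVP in the gas phase that comes to 13.0 kcal/mol.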